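`COC(=O)[N:2]=[N+:8]=[N-:5].C[C:7](C)=[CH:6]C1CC1`

Two bonds have to be made on this board, N2-C7 and N5-C6, and here is the whole change as drawn: `COC(=O)[N:2]=[N+:8]=[N-:5].C[C:7](C)=[CH:6]C1CC1>>COC(=O)[N:2]1[N:8]=[N:5][C@H:6](C2CC2)[C:7]1(C)C`. The step drawn here, read from left to right, is a 1,3-dipolar cycloaddition of an azide to an alkene. Let us read the left-hand side atom by atom. The azide is `COC(=O)[N:2]=[N+:8]=[N-:5]`. Its three nitrogens run in a chain, N2, N8, N5. N2 also carries the carbonyl carbon of the methoxycarbonyl group, N8 bears a formal positive charge, and N5 bears a formal negative charge. The alkene is `C[C:7](C)=[CH:6]C1CC1`. Its double bond joins C7 and C6. C7 carries two methyl groups, and C6 carries one hydrogen and a cyclopropyl ring of three carbons.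

Now we turn to the right-hand side, `COC(=O)[N:2]1[N:8]=[N:5][C@H:6](C2CC2)[C:7]1(C)C`. N2, N8, N5, C6 and C7 stand in a ring of five atoms there, and the formal charges are gone. N2 keeps the methoxycarbonyl group, C7 keeps both methyl groups, and C6 keeps the cyclopropyl ring and its hydrogen. N2-N8 drops to a single bond. C7-C6 drops to a single bond. The drawing takes us this far, and for the rest we need the calculation.

What follows is electronic energy at B3LYP-D3(BJ)/def2-SVP in the gas phase, with each barrier counted from the complex of the two partners, wherever nothing else is named. The charges are IAO charges and the bond orders are of Wiberg's kind, in the IAO basis. The path has a single stage.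

Let us stand at the reactant end and walk toward the product end. How high is the barrier that we meet on the way? The calculation finds a 21.4 kcal/mol barrier in electronic energy above the complex of the two partners at B3LYP-D3(BJ)/def2-SVP in the gas phase. Beside it stands a 25.7 kcal/mol barrier in electronic energy above the complex of the two partners at ωB97M-V/def2-TZVP//B3LYP-D3(BJ)/def2-SVP in the gas phase.

Where on the way does the transition state lie? 39% of the stretch of the path in which the bonds change lies before the transition state. And how far have the two forming bonds come there? At the transition state the two forming bonds stand, on average, at 31% of their change in bond order; under 40% counts as early and over 60% as late, so it is early; the per cent of the stretch measures something else, the place on the way.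

Let us put our fingers on N2 and C7, and on N5 and C6. At 39% of the stretch of the path in which the bonds change, the electronic energy at B3LYP-D3(BJ)/def2-SVP in the gas phase is 21.4 kcal/mol above the complex of the two partners, with N2-C7 at 2.24 Å (bond order 0.24), N5-C6 at 2.16 Å (0.34).

We keep our eyes on those four atoms, N2, C7, N5 and C6, and walk on. At 74% of that stretch the energy is 9.4 kcal/mol, with N2-C7 at 1.93 Å (bond order 0.61), N5-C6 at 1.72 Å (0.79). The point at 74% of that stretch is not the path's end: its energy stands 30.7 kcal/mol above the minimum at the product end of the path. For the whole path the calculation gives a reaction energy of -21.3 kcal/mol in electronic energy between the minima at the two ends of the path at B3LYP-D3(BJ)/def2-SVP in the gas phase.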